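Take nothing on trust; start from what is drawn: `C[O:1][C:5][CH2:7]c1ccc([N+](=O)[O-])cc1>>C[O:1]/[CH:5]=[CH:7]/c1ccc([N+](=O)[O-])cc1`. On the left, C5 has two bonds only, one to O1 and one to C7. O1 carries a methyl group and is drawn with a single bond to C5 on both sides. C7 is a methylene carbon: besides C5 it bears H7, a second hydrogen and a six-membered benzene ring. On that ring a nitro group stands opposite the carbon that bears C7, drawn with a plus charge on nitrogen and a minus charge on one oxygen.

Now count the hydrogens, and trust the count alone. C5 has none on the left and the former H7 on the right; C7 has two on the left and one on the right. So H7 is the atom that moves, from C7 to C5. The step drawn here, read from left to right, is a 1,2-shift of hydrogen in a singlet carbene. As drawn, H7-C5 forms, H7-C7 breaks, and C7-C5 rises to a double bond.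

Two conventions apply to everything that comes next. Throughout, energies are given in electronic energy at B3LYP-D3(BJ)/def2-SVP in the gas phase, unless something else is named, and a barrier is counted from the minimum at the reactant end of the path. Here the bond orders are of Wiberg's kind, in the IAO basis. The drawing leaves open where the transition state lies and how high it stands. The atom to watch is H7. Where does it stand between C7 and C5 on the path? 3% into the stretch of the path in which the bonds change, the electronic energy at B3LYP-D3(BJ)/def2-SVP in the gas phase stands at 3.7 kcal/mol above the minimum at the reactant end of the path; H7-C5 is 1.89 Å long (bond order 0.06), H7-C7 is 1.13 Å long (0.85).

Where does the transition state lie? The transition state comes at 57% of the stretch of the path in which the bonds change. And how far have the bond changes come at that saddle point? Judged by how far the bond changes have come at the transition state, 49% on average (under 40% early, over 60% late), the transition state is central; the per cent of the stretch says where it lies on the way, which is another measure. How high is the climb, and what does a second level say? The climb comes out as a barrier of 19.1 kcal/mol in electronic energy above the minimum at the reactant end of the path at B3LYP-D3(BJ)/def2-SVP in the gas phase, beside a barrier of 21.1 kcal/mol in electronic energy above the minimum at the reactant end of the path at ωB97M-V/def2-TZVP//B3LYP-D3(BJ)/def2-SVP in the gas phase. The path runs in one stage.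

Back to H7, now on the far side of the saddle point. What has become of H7-C5 and H7-C7? 92% into the stretch of the path in which the bonds change, the electronic energy at B3LYP-D3(BJ)/def2-SVP in the gas phase stands at 5.0 kcal/mol below the minimum at the reactant end of the path; H7-C5 is 1.15 Å long (bond order 0.85), H7-C7 is 1.69 Å long (0.07). At 92% of that stretch the path is not yet at its end: the energy there lies 51.2 kcal/mol above the minimum at the product end of the path. The calculation gives a reaction energy of -56.2 kcal/mol in electronic energy between the minima at the two ends of the path at B3LYP-D3(BJ)/def2-SVP in the gas phase.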